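Start with the atoms that will react and look at what sits on them. In `c1ccc([C:9]#[N+:2][CH2-:8])cc1` a phenyl ring sits on C9. C9 is joined to N2, N2 carries the formal positive charge, and beyond it lies C8, a methylene end with the formal negative charge. In `c1coc([C:5]#[N:4])n1` you find a cyano group: its carbon, C5, sits directly on an oxazole ring, at the ring carbon between oxygen and nitrogen, and its nitrogen, N4, carries nothing else. So one partner brings the chain C9, N2, C8 with a phenyl ring at one end, and the other brings the pair C5, N4 with an oxazole ring at one end. Here is the reaction as drawn: `c1ccc([C:9]#[N+:2][CH2-:8])cc1.c1coc([C:5]#[N:4])n1>>c1ccc([C:9]2=[N:2][CH2:8][N:4]=[C:5]2c2ncco2)cc1`.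

The step drawn here, read from left to right, is a 1,3-dipolar cycloaddition of a nitrile ylide to a nitrile.

Read the right-hand side with me. C9-C5 forms, and C8-N4 forms. The product as drawn holds a new ring of five atoms. Walk around it and you meet C9, N2, C8, N4 and C5. C5-N4 and C9-N2, drawn triple on the left, are drawn double on the right. The phenyl ring stays on C9 and the oxazole ring stays on C5. C8 now stands between N2 and N4 as a methylene group, and the formal charges of the left-hand side are gone.

Now you need a common footing for the numbers. For the energies, barriers are counted from the complex of the two partners; unless something else is named they are given in electronic energy, in the gas phase, at B3LYP-D3(BJ)/def2-SVP. For the bonds, the bond orders are of Wiberg's kind, in the IAO basis and the charges are IAO charges.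

How far apart are C9 and C5, and C8 and N4, at a point on the way up? 23% into the stretch of the path in which the bonds change, the electronic energy at B3LYP-D3(BJ)/def2-SVP in the gas phase stands at 7.6 kcal/mol above the complex of the two partners; C9-C5 is 2.42 Å long (bond order 0.14), C8-N4 is 2.60 Å long (0.11).

The path has a single stage.

Where does the transition state lie? The transition state lies at 39% of the stretch of the path in which the bonds change.

How far have the bond changes come there? Judged by how far the bond changes have come at the transition state, 23% on average (under 40% early, over 60% late), the transition state is early; the per cent of the stretch says where it lies on the way, which is another measure.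

And how high is it? That saddle point carries a 9.0 kcal/mol barrier in electronic energy above the complex of the two partners at B3LYP-D3(BJ)/def2-SVP in the gas phase. The second figure for it is a 9.5 kcal/mol barrier in electronic energy above the complex of the two partners at ωB97M-V/def2-TZVP//B3LYP-D3(BJ)/def2-SVP in the gas phase.

Cross the saddle point and look at C9-C5 and C8-N4 again: 97% into the stretch of the path in which the bonds change, the electronic energy at B3LYP-D3(BJ)/def2-SVP in the gas phase stands at 43.3 kcal/mol below the complex of the two partners; C9-C5 is 1.61 Å long (bond order 0.95), C8-N4 is 1.56 Å long (0.95). The point at 97% of that stretch is not the path's end: its energy stands 12.0 kcal/mol above the minimum at the product end of the path. The calculation gives a reaction energy of -55.3 kcal/mol in electronic energy between the minima at the two ends of the path at B3LYP-D3(BJ)/def2-SVP in the gas phase.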